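`C[Si](C)(C)O/[C:1]([CH:7]=[CH2:9])=[CH:8]/[CH:11]=[CH:5]\[CH3:10]>>C[Si](C)(C)O[C:1](=[CH:7]/[CH3:9])/[CH:8]=[CH:11]\[CH:5]=[CH2:10]`

`CC/[C:1]([CH:7]=[CH2:9])=[CH:8]/[CH:11]=[CH:5]\[CH3:10]>>CC[C:1](=[CH:7]/[CH3:9])/[CH:8]=[CH:11]\[CH:5]=[CH2:10]`

Read from left to right, both reactions drawn here are of one class: each is a [1,7]-sigmatropic hydrogen shift.

The single change between the two structures lies on C1: the trimethylsiloxy member carries a trimethylsiloxy group there, attached through its oxygen, and the ethyl member carries an ethyl group. Everything else in the two reactants is drawn alike. Each is an open chain of seven carbons, C9, C7, C1, C8, C11, C5 and C10 in sequence, with double bonds at C7-C9, C1-C8 and C5-C11 and a methyl end at C10. H10, one of the hydrogens of that methyl end, passes from one end of the chain to the other: the H10-C10 bond breaks and the H10-C9 bond forms. In the same step, C7-C9, C1-C8 and C5-C11 each drop to a single bond, while C1-C7, C8-C11 and C5-C10 each rise to a double bond. The changed group stands on neither of the two carbons that exchange H10. C1 lies two bonds from C9 and four bonds from C10, and its own bonds to C7 and C8 are among those that change; the bond from C1 to the group is drawn single on both sides. Each product is again an open-chain triene, with a methyl end at C9, a methylene end at C10 and the group on C1.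

One set of geometries, from the gas phase, serves both media; a barrier means, for both members, the height above the reactant at its lowest located minimum; two barriers that lie 1.0 kcal/mol or less apart count as too close to call; all barriers here are electronic energies from one level, B3LYP-D3(BJ)/def2-SVP.

In the gas phase, the trimethylsiloxy member has a barrier of 24.7 kcal/mol and the ethyl member one of 22.9 kcal/mol; between the two lies a gap of 1.8 kcal/mol, the ethyl member being the lower.

The trimethylsiloxy member's barrier stands at 25.2 kcal/mol and the ethyl member's at 23.6 kcal/mol in a conductor-like polarizable continuum model of acetonitrile; the ethyl member's is the lower by 1.6 kcal/mol.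

Going from the gas phase to the conductor-like model of acetonitrile, the barrier of the trimethylsiloxy member moves by +0.5 kcal/mol, that of the ethyl member by +0.7 kcal/mol; taken as the ethyl member's barrier less the trimethylsiloxy member's, the gap is -1.8 kcal/mol in the gas phase and -1.6 kcal/mol in the conductor-like model of acetonitrile, a move of 0.2 kcal/mol.

For the 164 pairs counted in this class, which 66 reactions make up, the same change of medium moves a barrier by 0.5 kcal/mol in the median and a pair's gap by 0.1 kcal/mol, sizes without sign; eight of ten gaps move by 0.5 kcal/mol or less; where the gap is called in the gas phase, in 102 pairs, the order holds in the conductor-like model of acetonitrile in 95, turns in none and is too close to call in 7; the count takes in this pair too.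

Should a further pair of this class come up, the gap in the conductor-like model of acetonitrile is estimated as the gap in the gas phase, plus or minus 0.5 kcal/mol in eight cases of ten; the barriers themselves move at least twice as far: 0.5 kcal/mol in the median against 0.1 kcal/mol; these numbers are on the change of medium alone, not on how true the continuum model is.

Worked on this pair: a move of 0.2 kcal/mol, within the allowance of 0.5 kcal/mol; the ethyl member has the lower barrier in the gas phase and in the conductor-like model of acetonitrile alike: the order holds.

How often such an estimate holds was counted on some computed cases of the class; for further cases it may hold less often.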